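`C=C[N:3]=[N+:4]=[N-:5].CC(C)OC[C:1]#[CH:6]>>C=C[n:3]1[n:4][n:5][c:1](COC(C)C)[cH:6]1`

`C[N:3]=[N+:4]=[N-:5].CC(C)OC[C:1]#[CH:6]>>CC(C)OC[c:1]1[n:5][n:4][n:3](C)[cH:6]1`

One class holds both reactions shown: taken from left to right as drawn, either one is a 1,3-dipolar cycloaddition of an azide to an alkyne.

Both reactions start from the same alkyne, in which C1 and C6 share a triple bond; C6 bears a hydrogen, and C1 bears a methylene group tied through oxygen to an isopropyl group. Its partner on the left-hand side is an azide, a chain of three nitrogens, N3, N4 and N5, with a formal positive charge on N4 and a formal negative charge on N5. In the vinyl member a vinyl group is bonded to N3, in the methyl member a methyl group. The right-hand side of each reaction is one molecule with a five-membered ring of N3, N4, N5, C1 and C6. Two bonds are new there: N3-C6 and N5-C1. The atoms of C6-C1 and of N3-N4 stay bonded, but the triple bond of the one and the double bond of the other are gone as drawn, and so are the two formal charges. The vinyl group and the methyl group are the one change from member to member. On both sides that group stands directly on N3, an atom of the new ring and one end of N3-C6.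

The same structures, those optimised at B3LYP-D3(BJ)/def2-SVP, are used at both levels; either member's reaction energy is a difference between the separate, relaxed molecules of the two sides: right-hand side less left-hand side; lower means more negative or less positive, and a lower member is named only where the two differ by more than 1.0 kcal/mol; gas phase and electronic energy are common to the four reaction energies.

At B3LYP-D3(BJ)/def2-SVP the vinyl member shows a reaction energy of -74.0 kcal/mol, the methyl member one of -77.0 kcal/mol, so that the methyl member lies 3.0 kcal/mol lower.

The vinyl member's reaction energy at B3LYP-D3(BJ)/def2-TZVP amounts to -66.4 kcal/mol, the methyl member's to -68.9 kcal/mol: the methyl member is lower in reaction energy by 2.5 kcal/mol.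

Subtracting the vinyl member's reaction energy from the methyl member's gives the energy of a formal exchange: the methyl member's reaction forwards, the vinyl member's backwards.

The vinyl member's reaction energy shifts by +7.6 kcal/mol between B3LYP-D3(BJ)/def2-SVP and B3LYP-D3(BJ)/def2-TZVP; the methyl member's shifts by +8.1 kcal/mol; the difference was -3.0 kcal/mol and becomes -2.5 kcal/mol: a change of 0.5 kcal/mol.

In this class, where 697 pairs of 504 reactions are counted, 0.5 kcal/mol is the median size of a difference's change, 8.3 kcal/mol that of a reaction energy's shift; in eight pairs out of ten the change is 0.9 kcal/mol or less; of 438 pairs with a lower member at B3LYP-D3(BJ)/def2-SVP, that member is still the lower at B3LYP-D3(BJ)/def2-TZVP in 390, the other one in none, and the call is too close in 48; this pair was itself counted for the class.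

Looking ahead to the next pair of this class, take the difference at B3LYP-D3(BJ)/def2-TZVP to be its value at B3LYP-D3(BJ)/def2-SVP: within 0.9 kcal/mol of that value eight times out of ten; of the 438 ranked pairs the ranking survives in 390; a difference changes by 0.5 kcal/mol in the median, a reaction energy on its own shifts by 8.3 kcal/mol: at least twice as much; what is measured is the change of level, not the error of either level.

Held against that rule, this pair's difference changes by 0.5 kcal/mol, within the rule's 0.9 kcal/mol; the methyl member stays the lower member, at B3LYP-D3(BJ)/def2-SVP and at B3LYP-D3(BJ)/def2-TZVP.

How often such an estimate holds was counted on some computed cases of the class; for further cases it may hold less often.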